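`C1C[N+:5]([O-:6])=[CH:3]C1.C/[CH:4]=[CH:9]/[N+](=O)[O-]>>C[C@H:4]1[O:6][N:5]2CCC[C@H:3]2[C@@H:9]1[N+](=O)[O-]`

`C1C[N+:5]([O-:6])=[CH:3]C1.C/[CH:9]=[CH:4]/C>>C[C@@H:9]1[C@H:3]2CCC[N:5]2[O:6][C@H:4]1C`

One class holds both reactions shown: taken from left to right as drawn, either one is a 1,3-dipolar cycloaddition of a nitrone to an alkene.

The nitro member carries a nitro group on C9 where the methyl member carries a methyl group, and that is the single change between the two drawings. The left-hand side of each reaction holds two molecules. One is the same cyclic nitrone in both: a ring of five atoms that contains C3 and N5, joined by a double bond, with O6 attached to N5. N5 bears a positive charge and O6 a negative one. The other molecule is an alkene with a double bond between C9 and C4 and a methyl group on C4. The right-hand side of each reaction holds one molecule. Two bonds form: C3-C9 is a new bond and O6-C4 is a new bond. They close a ring of five atoms, O6, N5, C3, C9 and C4, fused to the nitrone's ring through C3 and N5. C3-N5 drops to a single bond and C9-C4 drops to a single bond. The charges on N5 and O6 are gone. The changed group sits directly on C9, an atom whose bonds change: on an alkene carbon on the left-hand side, and on a member of the new ring on the right-hand side.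

Two reaction energies within 1.0 kcal/mol of each other are too close to call; otherwise the more negative one is named as the lower; either member's reaction energy is a difference between the separate, relaxed molecules of the two sides: right-hand side less left-hand side; the structures of reactants and products were optimised once, in the gas phase, and both media use them; the four reaction energies are electronic energies, computed at B3LYP-D3(BJ)/def2-SVP.

The nitro member's reaction energy in the gas phase amounts to -29.9 kcal/mol, the methyl member's to -29.7 kcal/mol: too close to call, the difference being 0.2 kcal/mol.

Taken in a conductor-like polarizable continuum model of acetonitrile, the reaction energy is -24.5 kcal/mol in the nitro member's case and -26.1 kcal/mol in the methyl member's; the methyl member's reaction energy is the lower of the two, by 1.6 kcal/mol.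

Run the methyl member's reaction forwards and the nitro member's backwards, on paper: the energy of that exchange is the methyl member's reaction energy less the nitro member's.

As the medium changes, the nitro member's reaction energy shifts by +5.4 kcal/mol, the methyl member's by +3.6 kcal/mol; that takes the difference from +0.2 kcal/mol to -1.6 kcal/mol: a change of 1.8 kcal/mol.

From 353 reactions of this class 286 pairs were formed and counted: the median sizes are 3.9 kcal/mol for the shift of a reaction energy and 0.7 kcal/mol for the change of a difference; in eight pairs out of ten the change stays at 1.4 kcal/mol or less; of 195 pairs with a lower member in the gas phase, that member is still the lower in the conductor-like model of acetonitrile in 161, the other one in none, and the call is too close in 34; this pair is one of the pairs counted for the class.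

Given a further pair from this class, take the difference in the conductor-like model of acetonitrile to be its value in the gas phase: within 1.4 kcal/mol of that value eight times out of ten; the ranking is kept in 161 of 195 ranked pairs; a difference changes by 0.7 kcal/mol in the median, a reaction energy on its own shifts by 3.9 kcal/mol: at least twice as much; what is measured is the change of medium, not the error of the continuum model.

Carried over unchanged, this pair's difference would be off by 1.8 kcal/mol, outside the 1.4 kcal/mol allowed; the call is too close in the gas phase; in the conductor-like model of acetonitrile the lower reaction energy belongs to the methyl member.

How often such an estimate holds was counted on some computed cases of the class; for further cases it may hold less often.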